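The bonds at stake in `[H]/N=C(/C)N(O)[CH2:7][OH:5]>>[H]/N=C(/C)N(O)[CH:7]=[O:5].[H][H]` are H5-H7, to be made, and C7-H7 and O5-H5, to be broken. In this step, as in every member of its class, a hydrogen-hydrogen bond forms, a carbon-hydrogen bond breaks, a hydrogen-oxygen bond breaks and a carbon-oxygen single bond becomes a double bond; the members are steps that start from one molecule, all from two public data sets and recomputed here. The class takes in which changing bonds share an atom and leaves out all else in a structure; in size the members go up to 9 non-hydrogen atoms.

The reactant is a single neutral molecule, an open chain with no ring as drawn. One carbon in it carries a methyl group, a double bond to a nitrogen bearing one hydrogen, and a single bond to a second nitrogen. That second nitrogen bears a hydroxy group and C7. C7 is the carbon of a hydroxymethyl group, with four single bonds: to the second nitrogen, to O5, to H7, and to a further hydrogen that has no label. O5 holds only C7 and H5. The molecule has another oxygen-hydrogen bond, in the hydroxy group on the second nitrogen, but the one that breaks is O5-H5. H7 and H5 stand on neighbouring atoms, with C7-O5 as the link between them. At the saddle point the reacting atoms C7, H7, H5 and O5 form a ring of four atoms. New in the products: O5 has a double bond to C7 and bears no hydrogen, and C7 bears only the unnamed hydrogen and the second nitrogen, which makes a formyl group on that nitrogen. H5 and H7 make up a separate molecule of dihydrogen.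

The two barriers told here count from the minimum at the reactant end of the path; in this class one molecule passes through the saddle point; all at B3LYP-D3(BJ)/def2-SVP, geometries and harmonic frequencies too, as an ideal gas at 298.15 K and 1 atm. From electronic to Gibbs free energy a barrier adds three changes: zero-point energy, thermal enthalpy, and entropy times minus the temperature. This step's barrier: 75.0 kcal/mol in electronic energy, 68.7 kcal/mol in free energy; the correction is -6.3 kcal/mol. -5.9 kcal/mol is the median correction over 102 of the class's steps, and -6.9 kcal/mol to -5.4 kcal/mol holds four in five of them; the step told here lies inside that range. With only the electronic barrier of a further step in hand: take off 5.9 kcal/mol, keep 1.0 kcal/mol as margin; at least four of five counted steps lay inside. Checked on this step itself: 69.1 kcal/mol from the rule, 68.7 kcal/mol from the calculation, a distance of 0.4 kcal/mol, inside the margin.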